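`C[C:9]#[N+:2][CH2-:3].O=[N+]([O-])[C:1]1=[CH:8]CCCC1`

Take nothing on trust, and begin with the bonds. Two bonds must form, C9-C8 and C3-C1, and the drawing marks none as broken. C8-C1 drops to a single bond, and C9-N2 drops from a triple to a double bond. The step as drawn is `C[C:9]#[N+:2][CH2-:3].O=[N+]([O-])[C:1]1=[CH:8]CCCC1>>C[C:9]1=[N:2][CH2:3][C@:1]2([N+](=O)[O-])CCCC[C@H:8]12`.

Check the partners atom by atom. In `C[C:9]#[N+:2][CH2-:3]`, C9 carries the methyl group and is joined to N2, and N2 is joined to the methylene end C3. The formal charges are plus on N2 and minus on C3. In `O=[N+]([O-])[C:1]1=[CH:8]CCCC1`, the ring is six-membered, C1 and C8 are the two carbons of its double bond, and the nitro group stands on C1. In the product, `C[C:9]1=[N:2][CH2:3][C@:1]2([N+](=O)[O-])CCCC[C@H:8]12`, a new ring closes through C9, N2, C3, C1 and C8. C1 still bears the nitro group, C8 still bears its hydrogen, and N2 and C3 carry no formal charge.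

As drawn, from left to right, this step is a 1,3-dipolar cycloaddition of a nitrile ylide to an alkene.

The drawing gives neither the height of the climb nor the timing of C9-C8 and C3-C1, and a careful reader takes neither for granted. Any figure needs its terms: unless something else is named, barriers are counted from the complex of the two partners and given in electronic energy, in the gas phase, at B3LYP-D3(BJ)/def2-SVP, and the bond orders are of Wiberg's kind, in the IAO basis and the charges are IAO charges.

How far from C8 does C9 stand, and how far from C1 does C3? At 2% of the stretch of the path in which the bonds change, the electronic energy at B3LYP-D3(BJ)/def2-SVP in the gas phase is 2.8 kcal/mol above the complex of the two partners, with C9-C8 at 2.63 Å (bond order 0.09), C3-C1 at 3.11 Å (0.03).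

Where does the transition state lie? 34% of the stretch of the path in which the bonds change lies before the transition state. How high does the saddle point stand? The calculation finds a barrier that comes to 5.2 kcal/mol in electronic energy above the complex of the two partners at B3LYP-D3(BJ)/def2-SVP in the gas phase. Beside it stands a barrier that comes to 7.1 kcal/mol in electronic energy above the complex of the two partners at ωB97M-V/def2-TZVP//B3LYP-D3(BJ)/def2-SVP in the gas phase.

How far have the bond changes come at that saddle point? Judged by how far the bond changes have come at the transition state, 20% on average (under 40% early, over 60% late), the transition state is early; the per cent of the stretch says where it lies on the way, which is another measure. And which of the two new bonds has come further there? At the transition state, C3-C1 is less advanced than C9-C8.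

Do C9-C8 and C3-C1 change together or one after the other? Along the path C9-C8 changes before C3-C1. Where, exactly, does each of the two reach the middle of its change? C9-C8 reaches half of its change at 47% of the stretch of the path in which the bonds change, and C3-C1 reaches half of its change at 68% of that stretch. The path has a single stage.

A sceptic still wants the distances at the far side of the stretch. What separates C9 from C8 and C3 from C1 there? At 99% of the stretch of the path in which the bonds change, the electronic energy at B3LYP-D3(BJ)/def2-SVP in the gas phase is 48.9 kcal/mol below the complex of the two partners, with C9-C8 at 1.56 Å (bond order 0.96), C3-C1 at 1.74 Å (0.86). The point at 99% of that stretch is not the path's end: its energy stands 12.8 kcal/mol above the minimum at the product end of the path. The step as a whole has a -61.7 kcal/mol reaction energy in electronic energy between the minima at the two ends of the path at B3LYP-D3(BJ)/def2-SVP in the gas phase. For steps of this kind the more reliable ωB97M-V/def2-TZVP puts the reaction energy about 8 kcal/mol lower than B3LYP-D3(BJ)/def2-SVP does, which would make it about -70 kcal/mol for this step.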